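The forecaster reasoned that neither molecule would be strongly activated. What has to be known before that thought can be weighed? The step itself comes first, drawn with its labels: `COC[N:7]=[N+:9]=[N-:5].COC(=O)OC[C:8]#[CH:6]>>COC[n:7]1[n:9][n:5][cH:6][c:8]1COC(=O)OC`. The step drawn here, read from left to right, is a 1,3-dipolar cycloaddition of an azide to an alkyne. Partner A is `COC[N:7]=[N+:9]=[N-:5]`, which bears N5, N7 and N9, and partner B is `[CH:6]#[C:8]COC(=O)OC`, which bears C6 and C8. Read from the drawing, N7 bears the methoxymethyl group, N9 is the middle nitrogen and N5 is the terminal one. C6 is the terminal alkyne carbon with its hydrogen, and C8 bears the methylene group of the carbonate side chain. Two bonds form, N7-C8 and N5-C6, and they close a ring of five atoms: N7, N9, N5, C6 and C8.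

How high should the climb be? The forecaster thought the methoxymethyl group would hardly change the dipole. It reasoned that the methylene group on partner B would be essentially neutral. It expected a barrier set by two unactivated partners, and it expected the meeting of the substituted ends to add a bit. The forecaster argued that bringing two molecules together would add a penalty in free energy.

What should the saddle point look like? The forecaster expected both forming bonds to be long, since the distortion of the two partners would be only partly achieved. N5-C6 should be the shorter of the two, the forecaster argued, since terminal atoms should be more nucleophilic (a mistake for the azide, whose nucleophilic end is the substituted N7) and less hindered. N7-C8 should be the longer, since it would join the two substituted atoms. The forecaster concluded that a strongly downhill reaction should have an early transition state. It reasoned that bonds still far from their final lengths would point the same way.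

Does a saddle point connect the two sides at all? The optimised structure has a single imaginary frequency of 425i cm-1, and the path has a single stage. At the transition state the reacting atoms form a ring of five atoms. How long are the forming bonds in that structure? The calculation shows N7-C8 at 2.20 Å at the transition state. The forecast of 2.30 Å for N7-C8 turned out 0.10 Å too long, which counts as a hit. The other forming bond stands with N5-C6 at 2.13 Å. The forecast of 2.15 Å for N5-C6 turned out 0.02 Å too long, which counts as a hit. N7-C8 at the transition state, 2.20 Å, is longer than N5-C6, 2.13 Å. For scale, the path ends with N7-C8 at 1.37 Å at the product end of the path and N5-C6 at 1.36 Å. How do the two bonds share the motion across the saddle point? N7-C8 makes up 37% of the stretching of the two forming bonds in the imaginary mode, and N5-C6 makes up 63% of the stretching of the two forming bonds in the imaginary mode.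

How far have these bonds come, and what of the bonds that were there from the start? The bond orders are of Wiberg's kind, in the IAO basis and the charges are IAO charges, at B3LYP-D3(BJ)/def2-SVP. The transition state carries a bond order of 0.27 for N7-C8 at the transition state and a bond order of 0.32 for N5-C6. Among the bonds already present, the same structure has a bond order of 1.44 for N7-N9, a bond order of 2.14 for N9-N5 and a bond order of 2.53 for C8-C6. N7-C8 has made 22% of its change in bond order, and N5-C6 has made 24% of its change in bond order. On average the two forming bonds stand at 23% of their change in bond order. The comparison of the two forming bonds brings a synchronicity of 0.95 at the transition state, and at the transition state, N5-C6 and N7-C8 are about equally far along. The blind forecast that the transition state would be early holds: the saddle point is early.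

Has charge passed between the partners on the way? The saddle point carries a net charge of 0.01 e on partner A at the transition state and a net charge of -0.01 e on partner B at the transition state. Which orbital pair lies closer? The gap from the HOMO of partner B to the LUMO of partner A at B3LYP-D3(BJ)/def2-SVP, 6.8 eV, is smaller than the gap from the HOMO of partner A to the LUMO of partner B at B3LYP-D3(BJ)/def2-SVP, 7.6 eV.

What does it cost to reach this geometry? The level is ωB97M-V/def2-TZVP//B3LYP-D3(BJ)/def2-SVP in the gas phase, the energies are given in free energy (low modes after Grimme, 1 M) and a barrier is counted from the separated molecules, unless something else is named. Distorting the partners is one expense: the electronic distortion energy of partner B at B3LYP-D3(BJ)/def2-SVP in the gas phase, 8.2 kcal/mol, is smaller than that of partner A, 18.5 kcal/mol. The distorted partners then meet with an electronic interaction energy of -16.3 kcal/mol between the two distorted partners at the transition state at B3LYP-D3(BJ)/def2-SVP in the gas phase. The climb in electronic energy appears as a 10.5 kcal/mol barrier above the separated molecules, in electronic energy at B3LYP-D3(BJ)/def2-SVP in the gas phase. Does a surrounding continuum move that electronic barrier? With one continuum, the barrier, counted from the separated molecules, rises by 1.3 kcal/mol on the way from the gas phase into the SMD (solvation model based on density) continuum model of acetonitrile, at B3LYP-D3(BJ)/def2-SVP, in electronic energy. With a second, the barrier, counted from the separated molecules, rises by 1.5 kcal/mol on the way from the gas phase into a conductor-like polarizable continuum model of toluene, at B3LYP-D3(BJ)/def2-SVP, in electronic energy.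

What is the climb in free energy, and how much does it depend on the method? Keeping the structures of the saddle point and of the minima on both sides as B3LYP-D3(BJ)/def2-SVP gave them, the barrier in free energy (low modes after Grimme, 1 M) above the separated molecules in the gas phase is 23.2 kcal/mol at B3LYP-D3(BJ)/def2-SVP, 29.6 kcal/mol at B3LYP/6-31G(d), 27.9 kcal/mol at B3LYP-D3(BJ)/def2-TZVP, 28.7 kcal/mol at M06-2X/6-311+G(d,p) and 29.2 kcal/mol at ωB97M-V/def2-TZVP. The blind forecast of 37.0 kcal/mol for the barrier in free energy (low modes after Grimme, 1 M) above the separated molecules at ωB97M-V/def2-TZVP//B3LYP-D3(BJ)/def2-SVP in the gas phase turned out 7.8 kcal/mol too high.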